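`FC(F)(F)O[C:4]([O:5][CH2:9][CH:8]=[CH2:3])=[CH2:1]`

The bond to be made is C1-C3 and the bond to be broken is O5-C9 in the step `FC(F)(F)O[C:4]([O:5][CH2:9][CH:8]=[CH2:3])=[CH2:1]>>FC(F)(F)O[C:4](=[O:5])[CH2:1][CH2:3][CH:8]=[CH2:9]`. As drawn, from left to right, this step is a Claisen-type [3,3]-sigmatropic rearrangement of an allyl vinyl or allyl aryl ether, sulfide or amine. The reactant `[CH2:3]=[CH:8][CH2:9][O:5][C:4](=[CH2:1])OC(F)(F)F` is an open-chain molecule in which C4 carries three groups: a methylene carbon, C1, joined by a double bond; O5, joined by a single bond; and the oxygen of a trifluoromethoxy group, also joined by a single bond. O5 carries the allyl chain. In that chain C9 is the methylene carbon bonded to O5, C8 is the next carbon and bears one hydrogen, and C3 is the methylene end joined to C8 by a double bond. C1 and C3 are the two terminal alkene carbons of the molecule, and the path between them runs through C4, O5, C9 and C8. At the saddle point the reacting atoms C1, C4, O5, C9, C8 and C3 form a ring of six atoms in a chair shape. The trifluoromethoxy group stands on C4, and none of its own bonds is among those that change. Four further bonds change their order. C4-O5 rises to a double bond, and C1-C4 drops to a single bond. C9-C8 rises to a double bond, and C8-C3 drops to a single bond. Every hydrogen stays on its carbon. The product `[CH2:9]=[CH:8][CH2:3][CH2:1][C:4](=[O:5])OC(F)(F)F` is a trifluoromethyl ester: C4 now bears the carbonyl oxygen O5, the trifluoromethoxy oxygen and C1, and the new bond joins the methylene carbons C1 and C3 in a chain that ends in a vinyl group made of C8 and C9. Electronic energies in the gas phase, barriers from the reactant at its lowest located minimum; both levels on geometries from B3LYP-D3(BJ)/def2-SVP. Between B3LYP/def2-SVP and B3LYP-D3(BJ)/def2-SVP this step's barrier moves by -2.6 kcal/mol: from 20.9 kcal/mol to 18.3 kcal/mol. For that change the class's median is -3.3 kcal/mol over 2,091 steps computed alike; eight of ten lie between -5.2 kcal/mol and -1.6 kcal/mol; this step lies inside that span. A next step of this class computed alike: its barrier at B3LYP/def2-SVP plus the class's median, give or take 1.9 kcal/mol, is what to expect at B3LYP-D3(BJ)/def2-SVP: it held in eight of ten or more of these steps. Tried on this step: 17.6 kcal/mol expected, 18.3 kcal/mol found at B3LYP-D3(BJ)/def2-SVP: off by 0.7 kcal/mol, inside the allowance.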